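`O=[N+]([O-])/[CH:4]=[CH:6]/[CH:7]=[CH2:2].O=C1OCC[C:3]1=[CH2:8]`

The ring to watch is the one of six atoms that the reacting carbons form at the saddle point, C2, C7, C6, C4, C3 and C8, in this step: `O=[N+]([O-])/[CH:4]=[CH:6]/[CH:7]=[CH2:2].O=C1OCC[C:3]1=[CH2:8]>>O=C1OCC[C@:3]12[C@H:4]([N+](=O)[O-])[CH:6]=[CH:7][CH2:2][CH2:8]2`. As drawn, from left to right, this step is a Diels-Alder reaction.

I read the left side the way I read any scheme, by the bonds I can draw. The chain `[CH2:2]=[CH:7]/[CH:6]=[CH:4]/[N+](=O)[O-]` carries its nitro group on C4 and ends in the methylene carbon C2. The other molecule, `[CH2:8]=[C:3]1CCOC1=O`, is a five-membered ring holding an ester group, with the methylene carbon C8 double-bonded to the ring carbon C3. Two bonds form, C2-C8 and C4-C3. The double bonds shift as well: C6-C4 drops to a single bond, C2-C7 drops to a single bond and C8-C3 drops to a single bond, while C7-C6 rises to a double bond. In the product C3 belongs to both rings, and C4 still carries the nitro group. The transition state has the endo shape.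

The saddle point and the minima on both sides were optimised at B3LYP-D3(BJ)/def2-SVP. Every other level here is a single point on those same geometries. Before I quote a figure for this step, I want some answers. How high is the barrier? How far does that number differ from one level to another, with the structures left untouched? And what does the reaction energy come to at each level?

Start with the level of the geometry. The setting, unless another is named: electronic energy, B3LYP-D3(BJ)/def2-SVP, the gas phase, with a barrier measured from the separated molecules. The calculation gives an 8.4 kcal/mol barrier above the separated molecules, in electronic energy at B3LYP-D3(BJ)/def2-SVP in the gas phase. For the two sides of the scheme it has a reaction energy that comes to -44.3 kcal/mol between the separate, relaxed molecules of the two sides, in electronic energy at B3LYP-D3(BJ)/def2-SVP in the gas phase.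

Staying with one functional, the next basis set is the one in B3LYP-D3(BJ)/def2-TZVP. The saddle point now comes out with a 14.1 kcal/mol barrier above the separated molecules, in electronic energy at B3LYP-D3(BJ)/def2-TZVP//B3LYP-D3(BJ)/def2-SVP in the gas phase. Reactants and product stand at a reaction energy that comes to -34.3 kcal/mol between the separate, relaxed molecules of the two sides, in electronic energy at B3LYP-D3(BJ)/def2-TZVP//B3LYP-D3(BJ)/def2-SVP in the gas phase. Set against B3LYP-D3(BJ)/def2-SVP, B3LYP-D3(BJ)/def2-TZVP//B3LYP-D3(BJ)/def2-SVP raises the barrier, counted from the separated molecules, by 5.7 kcal/mol; both barriers are in electronic energy in the gas phase.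

Now the other functional, beginning with M06-2X/6-31G(d). This single point yields an 11.2 kcal/mol barrier above the separated molecules, in electronic energy at M06-2X/6-31G(d)//B3LYP-D3(BJ)/def2-SVP in the gas phase. The two sides of the scheme show a reaction energy that comes to -50.4 kcal/mol between the separate, relaxed molecules of the two sides, in electronic energy at M06-2X/6-31G(d)//B3LYP-D3(BJ)/def2-SVP in the gas phase. Set against B3LYP-D3(BJ)/def2-SVP, M06-2X/6-31G(d)//B3LYP-D3(BJ)/def2-SVP raises the barrier, counted from the separated molecules, by 2.8 kcal/mol; both barriers are in electronic energy in the gas phase.

The final level keeps that functional and takes the basis set of M06-2X/def2-TZVP. Here the saddle point has a 15.8 kcal/mol barrier above the separated molecules, in electronic energy at M06-2X/def2-TZVP//B3LYP-D3(BJ)/def2-SVP in the gas phase. Reactants and product come with a reaction energy that comes to -43.1 kcal/mol between the separate, relaxed molecules of the two sides, in electronic energy at M06-2X/def2-TZVP//B3LYP-D3(BJ)/def2-SVP in the gas phase. Set against B3LYP-D3(BJ)/def2-SVP, M06-2X/def2-TZVP//B3LYP-D3(BJ)/def2-SVP raises the barrier, counted from the separated molecules, by 7.4 kcal/mol; both barriers are in electronic energy in the gas phase.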